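`C[C@H:1]1[C:8](C2OCCO2)=[CH:5][CH2:9][S:4]1(=O)=O`

C1-S4 and C9-S4 are the two bonds that have to break in `C[C@H:1]1[C:8](C2OCCO2)=[CH:5][CH2:9][S:4]1(=O)=O>>C/[CH:1]=[C:8](/C1OCCO1)[CH:5]=[CH2:9].O=[S:4]=O`, and the drawing marks no bond between new partners. As drawn, from left to right, this step is a cheletropic loss of sulfur dioxide from a 3-sulfolene to a diene. The reactant is a five-membered ring of C1, C8, C5, C9 and S4. S4 is a sulfone sulfur: it carries two oxygens, each drawn doubly bonded, and its two ring bonds run to C1 and C9. C1 bears a methyl group and one hydrogen, and its configuration is drawn as defined. C9 is a ring methylene. C8 carries a dioxolane ring, attached through the carbon between that ring's two oxygens, and C5 carries one hydrogen. The carbon-carbon double bond of the reactant is C8-C5, and C8-C5 drops to a single bond in the diene. C1-C8 rises to a double bond, its geometry drawn as defined. C5-C9 rises to a double bond, with C9 as the methylene end of the diene. S4 stands in sulfur dioxide, bonded to its two oxygens alone. The level is B3LYP-D3(BJ)/def2-SVP throughout, and the kind of energy is electronic; no structure was relaxed in a solvent model: each such model acts on the gas-phase geometries as they are; every barrier is taken from the reactant at its lowest located minimum. This step's barrier stands at 20.6 kcal/mol in the gas phase and at 22.2 kcal/mol in a conductor-like polarizable continuum model of toluene; that makes a shift of +1.6 kcal/mol. In the class as counted, 494 steps, eight of ten shifts lie from +0.1 kcal/mol to +1.2 kcal/mol, around a median of +0.7 kcal/mol; this step belongs to those counted and lies above that span. With a further step of the class in view, to get the barrier in the conductor-like model of toluene, add 0.7 kcal/mol to the one in the gas phase; the margin on that is 0.6 kcal/mol (so far does the span reach from its median); the margin takes up the spread of the shift: how near a continuum model comes to a real solvent is another matter; at 0.6 kcal/mol the margin is over half of the median's 0.7 kcal/mol: the rule says which way the barrier shifts rather than how far. Carried out on this step, the rule gives 20.6 kcal/mol plus 0.7 kcal/mol, that is 21.3 kcal/mol, while the conductor-like model of toluene gives 22.2 kcal/mol; the gap, 0.9 kcal/mol, lies outside the margin; with nothing added the gap would be 1.6 kcal/mol. This step's gas-phase barrier is better taken from ωB97M-V/def2-TZVP, which on the same geometries gives 36.7 kcal/mol.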